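I start with the drawing. The bromo member has the furan `Br[c:3]1[cH:9][cH:2]o[cH:5]1`, the methoxy member has the furan `CO[c:3]1[cH:9][cH:2]o[cH:5]1`, and both meet the same partner, `CC(=O)/[CH:6]=[CH:1]/Cl`. One group differs, and it sits on C3. The ring oxygen links C2 and C5, and C3 is bonded to C5 and C9. On the partner, C1 carries the chlorine and C6 carries the acetyl group. Two bonds must form: C2-C1 and C5-C6. So the varied group stands on no atom that gains a new bond. It stands next to C5, one end of the furan.

What should the change do? The forecaster reasoned that the methoxy group would raise the occupied orbital of the furan and narrow its gap to the empty orbital of the partner. It reasoned that bromine would give only weak donation and that its inductive pull would lower that orbital. The forecaster expected a lower barrier for the methoxy member, and it guessed a size for the gap.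

Barriers are counted from the separated molecules; unless something else is named they are given in electronic energy, in the gas phase, at ωB97M-V/def2-TZVP//B3LYP-D3(BJ)/def2-SVP. On the direction, the blind forecast that the methoxy member would have the lower barrier holds: the barrier in electronic energy above the separated molecules at ωB97M-V/def2-TZVP//B3LYP-D3(BJ)/def2-SVP in the gas phase for the bromo member, 18.3 kcal/mol, is higher than that for the methoxy member, 13.9 kcal/mol. The blind forecast of 3.0 kcal/mol for the gap by which the methoxy member would lie below the other, both barriers taken in electronic energy above the separated molecules at ωB97M-V/def2-TZVP//B3LYP-D3(BJ)/def2-SVP in the gas phase, came out 1.4 kcal/mol too small, which counts as a hit. I commit to one figure for the effect of the group: the barrier in electronic energy above the separated molecules at ωB97M-V/def2-TZVP//B3LYP-D3(BJ)/def2-SVP in the gas phase of the bromo member lies 4.4 kcal/mol above that of the methoxy member.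

Now I go to the transition states. The bond orders are of Wiberg's kind, in the IAO basis, at B3LYP-D3(BJ)/def2-SVP. The group stands next to C5. The bond to ask about is C5-C6. C5-C6 at the transition state of the bromo member, 2.42 Å, is shorter than that bond at the transition state of the methoxy member, 2.48 Å.

I turn to the other new bond, C2-C1. The two members are about the same in the C2-C1 distance, the share of its change in bond order that C2-C1 has made and the share of its change in bond order that C5-C6 has made, all at the transition state.

Now I take one member at a time and set its two new bonds against each other. C2-C1 at the transition state of the bromo member, 1.91 Å, is shorter than C5-C6, 2.42 Å, and C2-C1 is further along than C5-C6 at the transition state of the bromo member. C5-C6 at the transition state of the methoxy member, 2.48 Å, is longer than C2-C1, 1.93 Å, and at the transition state of the methoxy member, C5-C6 is less advanced than C2-C1.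

Where do these saddle points stand on the path? The transition state is central in both members.

Where does the step end? The reaction energy in electronic energy between the separate, relaxed molecules of the two sides at ωB97M-V/def2-TZVP//B3LYP-D3(BJ)/def2-SVP in the gas phase for the methoxy member, -21.4 kcal/mol, is lower than that for the bromo member, -16.2 kcal/mol.

One more pair of barriers remains. The barrier in electronic energy above the separated molecules at B3LYP-D3(BJ)/def2-SVP in the gas phase for the bromo member, 14.5 kcal/mol, is higher than that for the methoxy member, 8.8 kcal/mol.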